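In `c1ccc([N+:5](=[CH2:8])[O-:3])cc1` the nitrogen N5 carries a phenyl group and the oxygen O3, and a double bond joins it to C8, a bare methylene end. C8 holds two hydrogens and nothing else besides N5. N5 bears a formal positive charge and O3 a formal negative one. The three atoms C8, N5 and O3 are the reacting stretch of this nitrone. In `N#C/[CH:6]=[CH:9]\C#N` the double bond runs between C6 and C9. Each of these two carbons holds one hydrogen and one cyano group, and the two cyano groups are drawn cis to each other.

Which bonds have to change? The drawing settles that. C8-C6 forms and O3-C9 forms, while C8-N5 drops to a single bond and C6-C9 drops to a single bond. The whole change as drawn is `c1ccc([N+:5](=[CH2:8])[O-:3])cc1.N#C/[CH:6]=[CH:9]\C#N>>N#C[C@H:6]1[CH2:8][N:5](c2ccccc2)[O:3][C@H:9]1C#N`. Every atom of the two starting molecules reappears in the product. The phenyl group stays on N5, and each cyano group stays on its carbon. The product holds a five-membered ring. Reading round it, O3 is bonded to N5, N5 to C8, C8 to C6, C6 to C9, and C9 back to O3.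

Where then is the fork, if both paths make these same bonds? It lies in the name of the path. One path is endo and ends at `N#C[C@@H]1ON(c2ccccc2)C[C@@H]1C#N`. The other is exo and ends at `N#C[C@@H]1CN(c2ccccc2)O[C@@H]1C#N`. These two products are mirror images, but the hand drawn is arbitrary, since each path gives both enantiomers. Both drawings join the same atoms in the same order, and neither path makes or breaks a bond that the other leaves alone. The reference group for the two names is the cyano group.

How far apart should the two approaches lie? The forecaster reasoned that the cyano groups were small and rod-like. It thought that the endo approach would gain only a weak overlap between the cyano groups and the nitrone. It thought that any penalty from the nearby phenyl group would be small, since the phenyl could rotate away. The forecaster judged that the two barriers would be effectively the same.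

Unless something else is named, an energy here is an electronic energy at ωB97M-V/def2-TZVP on geometries from B3LYP-D3(BJ)/def2-SVP in the gas phase and a barrier is counted from the separated molecules. The blind forecast that the two barriers would come out about the same holds: the barrier in electronic energy above the separated molecules at ωB97M-V/def2-TZVP//B3LYP-D3(BJ)/def2-SVP in the gas phase on the endo path, 3.4 kcal/mol, and that on the exo path, 4.2 kcal/mol, are about the same.

What do the two transition states look like beside each other? At the transition state the reacting atoms form a ring of five atoms, and C8-C6 and O3-C9 are the two contacts to compare. Bond orders are Wiberg bond orders in the IAO basis, at B3LYP-D3(BJ)/def2-SVP. The two paths are about the same in the C8-C6 distance, the O3-C9 distance, the share of its change in bond order that C8-C6 has made and the share of its change in bond order that O3-C9 has made, all at the transition state.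

How wide is the gap between the barriers themselves? The barrier in electronic energy above the separated molecules at ωB97M-V/def2-TZVP//B3LYP-D3(BJ)/def2-SVP in the gas phase of the exo path and that of the endo path lie 0.8 kcal/mol apart, which counts as about the same. The endo path and the exo path lie too close to name a winner.

What of the two products? The reaction energy in electronic energy between the separate, relaxed molecules of the two sides at ωB97M-V/def2-TZVP//B3LYP-D3(BJ)/def2-SVP in the gas phase on the endo path, -33.2 kcal/mol, and that on the exo path, -33.2 kcal/mol, are about the same.

One question remains: how do the two barriers read with the method that made the geometries? The barrier in electronic energy above the separated molecules at B3LYP-D3(BJ)/def2-SVP in the gas phase on the endo path, -2.2 kcal/mol, is lower than that on the exo path, -0.8 kcal/mol.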